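`C=C[N:7](N)[O:6][CH:8]=C`

Two bonds have to change: N7-C8 forms and C8-O6 breaks. In the reactant `C=C[N:7](N)[O:6][CH:8]=C` the oxygen O6 stands between the nitrogen N7 and the vinyl carbon C8; N7 also bears an amino group and a vinyl group of its own. In the product `C=C[N+:7](N)([O-:6])[CH:8]=C` the vinyl carbon C8 is bonded to N7, which is now drawn with four substituents and a positive formal charge, while O6 stays on N7 and is drawn with a negative formal charge. The bond between O6 and N7 is drawn single on both sides, so the vinyl group moves from one atom to its neighbour. At the saddle point the reacting atoms N7, O6 and C8 form a ring of three atoms.

How high is the climb to this ring, and how much does the number move when the level of theory is changed? The saddle point and the minima on both sides were optimised at B3LYP-D3(BJ)/def2-SVP, and every other level is a single point on those geometries. A convention comes in at this point: what follows is electronic energy at B3LYP-D3(BJ)/def2-SVP in the gas phase wherever nothing else is named, with each barrier counted from the minimum at the reactant end of the path. For the shift of the vinyl group the calculation gives a barrier of 53.3 kcal/mol in electronic energy above the minimum at the reactant end of the path at B3LYP-D3(BJ)/def2-SVP in the gas phase. The product side is described by a reaction energy of 25.5 kcal/mol in electronic energy between the minima at the two ends of the path at B3LYP-D3(BJ)/def2-SVP in the gas phase.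

What does the dispersion term contribute? With that term left out, the calculation gives a barrier of 53.8 kcal/mol in electronic energy above the minimum at the reactant end of the path at B3LYP/def2-SVP//B3LYP-D3(BJ)/def2-SVP in the gas phase. The accompanying value for the whole step is a reaction energy of 27.0 kcal/mol in electronic energy between the minima at the two ends of the path at B3LYP/def2-SVP//B3LYP-D3(BJ)/def2-SVP in the gas phase. As for the difference between the two, at B3LYP-D3(BJ)/def2-SVP, in electronic energy, the D3(BJ) dispersion term moves the barrier, counted from the minimum at the reactant end of the path, by 0.6 kcal/mol, which counts as about the same.

Next come the two levels with the other basis set. The calculation gives a barrier of 50.9 kcal/mol in electronic energy above the minimum at the reactant end of the path at M06-2X/def2-TZVP//B3LYP-D3(BJ)/def2-SVP in the gas phase, beside a reaction energy of 21.5 kcal/mol in electronic energy between the minima at the two ends of the path at M06-2X/def2-TZVP//B3LYP-D3(BJ)/def2-SVP in the gas phase. Against the geometry's own level, in electronic energy in the gas phase, the change from B3LYP-D3(BJ)/def2-SVP to M06-2X/def2-TZVP//B3LYP-D3(BJ)/def2-SVP lowers the barrier, counted from the minimum at the reactant end of the path, by 2.3 kcal/mol. At the remaining level the calculation gives a barrier of 50.3 kcal/mol in electronic energy above the minimum at the reactant end of the path at ωB97M-V/def2-TZVP//B3LYP-D3(BJ)/def2-SVP in the gas phase, beside a reaction energy of 21.0 kcal/mol in electronic energy between the minima at the two ends of the path at ωB97M-V/def2-TZVP//B3LYP-D3(BJ)/def2-SVP in the gas phase. Here, in electronic energy in the gas phase, the change from B3LYP-D3(BJ)/def2-SVP to ωB97M-V/def2-TZVP//B3LYP-D3(BJ)/def2-SVP lowers the barrier, counted from the minimum at the reactant end of the path, by 3.0 kcal/mol.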